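`COC(=O)C[C:7]#[N+:5][S-:8].c1coc([C:2]#[CH:6])c1>>COC(=O)C[c:7]1[n:5][s:8][c:2](-c2ccco2)[cH:6]1`

`Clc1ccc([C:7]#[N+:5][S-:8])cc1.c1coc([C:2]#[CH:6])c1>>Clc1ccc(-[c:7]2[n:5][s:8][c:2](-c3ccco3)[cH:6]2)cc1`

The pair shown is made of two reactions of a single class: from left to right as drawn, a 1,3-dipolar cycloaddition of a nitrile sulfide to an alkyne each time.

The single change between the two structures is the group on C7: the (methoxycarbonyl)methyl member has a methylene carbon there, bonded in turn to the carbonyl carbon of a methyl ester, and the 4-chlorophenyl member has a benzene ring there, with chlorine on the ring carbon para to the one bonded to C7.

Left-hand side, both members: two separate molecules. One is the nitrile sulfide, a chain of C7, N5 and S8 with C7-N5 drawn as a triple bond, a formal positive charge on N5 and a formal negative charge on S8. The other is the alkyne, identical in both members: a furan ring bonded to C2, with C6-C2 drawn as a triple bond and C6 the terminal carbon, bearing hydrogen.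

Right-hand side, both members: one molecule, with a five-membered ring of C7, N5, S8, C2 and C6. New on this side are two bonds, C7-C6 and S8-C2. No connection between two atoms is gone: C7-N5 and C6-C2 are ring bonds here, drawn without their triple bonds, and the formal charges on N5 and S8 are absent.

The changed group sits directly on C7 on each side: on the left on the carbon end of the nitrile sulfide chain, on the right on the ring carbon between N5 and C6.

Reaction energies are ranked with their signs, the more negative being the lower, and not ranked at 1.0 kcal/mol or less apart; for both members the reaction energy is taken between the separate, relaxed molecules of the two sides, right-hand side less left-hand side; the structures of reactants and products were optimised once, in the gas phase, and both media use them; the reaction energies compared are electronic ones, from the single level B3LYP-D3(BJ)/def2-SVP.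

In the gas phase the reaction energy of the (methoxycarbonyl)methyl member is -85.9 kcal/mol and that of the 4-chlorophenyl member -82.7 kcal/mol: the (methoxycarbonyl)methyl member is lower in reaction energy by 3.2 kcal/mol.

For the reaction energy in a conductor-like polarizable continuum model of toluene the calculation returns -82.9 kcal/mol for the (methoxycarbonyl)methyl member and -80.9 kcal/mol for the 4-chlorophenyl member: a difference of 2.0 kcal/mol, and the (methoxycarbonyl)methyl member lies lower.

The 4-chlorophenyl member's reaction energy less the (methoxycarbonyl)methyl member's equals the energy of an exchange on paper, in which the 4-chlorophenyl member's reaction runs forwards and the (methoxycarbonyl)methyl member's backwards.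

The step from the gas phase to the conductor-like model of toluene changes the reaction energy of the (methoxycarbonyl)methyl member by +3.0 kcal/mol and that of the 4-chlorophenyl member by +1.8 kcal/mol; that takes the difference from +3.2 kcal/mol to +2.0 kcal/mol: a change of 1.2 kcal/mol.

For this class the count runs over 363 pairs, which draw on 281 reactions: a pair's difference changes by a median of 0.2 kcal/mol, against 1.8 kcal/mol for a reaction energy alone, both as sizes; in eight pairs out of ten the change is 0.6 kcal/mol or less; 186 pairs can be ranked in the gas phase, and in the conductor-like model of toluene the ranking is unchanged in 176, reversed in none and lost, as too close, in 10; this pair was itself counted.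

For a pair of the class that was not counted, the difference in the conductor-like model of toluene can be put equal to the one in the gas phase, a rule that is off by 0.6 kcal/mol or less eight times out of ten; the lower member stays the lower in 176 of 186 pairs that can be ranked; single reaction energies are shifted at least twice as much, 1.8 kcal/mol against 0.2 kcal/mol in the median; what is measured is the change of medium, not the error of the continuum model.

This pair's own difference changes by 1.2 kcal/mol between the two settings, outside the rule's 0.6 kcal/mol; in the gas phase as in the conductor-like model of toluene, the lower reaction energy belongs to the (methoxycarbonyl)methyl member.

How often such an estimate holds was counted on some computed cases of the class; for further cases it may hold less often.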